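Here is the step, `O=C(C(F)(F)F)[C@H:4]1[CH:2]=[CH:5][CH2:1]1>>O=C(C(F)(F)F)/[CH:4]=[CH:2]\[CH:5]=[CH2:1]`: how far along its path does the saddle point lie, and where does that stand among steps of its kind?

Start from the bonds that have to change, and call them by their atoms. C4-C1 breaks. C4-C2 rises to a double bond. C5-C1 rises to a double bond. C2-C5 drops to a single bond. So one bond breaks, no bond forms between atoms that were unbonded, and three bonds change their order.

The step drawn here, read from left to right, is an electrocyclic ring opening of a cyclobutene.

Now take each side in turn. On the left stands the cyclobutene, a four-membered ring of C4, C2, C5 and C1, with its one ring double bond between C2 and C5. Walk around the ring. C4 is joined to C2 and to C1. C2 and C5 each carry one hydrogen and no other group. C1 is a methylene carbon, joined to C5 and back to C4. C4 carries one hydrogen and the trifluoroacetyl group: a carbonyl carbon bonded directly to C4, with the trifluoromethyl group on that carbonyl carbon. C4 is therefore the one ring atom with a substituent other than hydrogen, and it is a stereocentre as drawn.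

Look next at the two ends of the breaking bond C4-C1. C4 bears the trifluoroacetyl group, while C1 bears hydrogens alone. C2 is the ring neighbour of C4, and C5 is the ring neighbour of C1.

On the right stands an open chain with C1, C5, C2 and C4 in a row and the carbonyl carbon on the C4 end. The chain has no ring. Its double bonds lie at C5-C1 and C4-C2, with C2-C5 as the single bond between them, and C1 is now a methylene end. The trifluoroacetyl group stays on C4, which is now a doubly bonded carbon bearing one hydrogen, and the stereocentre is gone. As drawn, the carbonyl carbon on C4 and the atom C5 on C2 sit on the same side of C4-C2. The carbon-oxygen double bond and the three carbon-fluorine bonds stand unchanged in the drawing. No atom is added or removed, and reactant and product are isomers.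

At B3LYP-D3(BJ)/def2-SVP in the gas phase: electronic energies, counted from the minimum at the reactant end of the path; a bond's progress is the share made of its change in Wiberg bond order between the path's two ends.

30.2 kcal/mol up to the saddle point, -11.7 kcal/mol from end to end of the path.

The saddle point in numbers: C4-C1 2.18 Å (bond order 0.53).

The breaking bond has come 50% of its way at the saddle point; the 210 steps of its class computed alike show a median of 45%, eight of ten between 41% and 49%: this step lies at the upper edge of that span, within a point of its end.

Up to a reaction energy of -9.5 kcal/mol, their median, these steps make up the more downhill half, with saddle points at a median of 46%; the other half at 43%: 3 points apart, the more downhill half the further along, but step by step no tie bears it out (a correlation of +0.08 between reaction energy and progress): in this class the two halves do not part clearly; this step is of the more downhill half.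

Three classes computed alike, in the order of their median reaction energies, each with that median and with the median of how far the bonds have come at its saddle points: a 1,3-dipolar cycloaddition of an azimine to an alkyne, 158 steps: -51.5 kcal/mol, 30%; a retro-Diels-Alder loss of an alkene from a bicyclooctadiene to an arene, 43 steps: -10.3 kcal/mol, 50%; this step's class, 210 steps: -9.5 kcal/mol, 45%.

On a next step of this step's class allow for 4 points to either side of the class's median: eight of ten or more of its steps lie within that.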